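In `CC/[CH:3]=[N+:6](/C)[O-:5].COC(=O)[C:7]#[C:8]C(F)(F)F>>CC[C@@H:3]1[N:6](C)[O:5][C:8](C(F)(F)F)=[C:7]1C(=O)OC` two bonds have to be made, C3-C7 and O5-C8, and none has to be broken outright. The step drawn here, read from left to right, is a 1,3-dipolar cycloaddition of a nitrone to an alkyne. The nitrone, `CC/[CH:3]=[N+:6](/C)[O-:5]`, holds its reacting atoms in a chain of three: C3, N6 and O5. C3 bears one hydrogen and an ethyl group and is joined by a double bond to N6. N6 bears a methyl group and a formal positive charge, and a single bond joins it to O5, which bears a formal negative charge. The alkyne, `COC(=O)[C:7]#[C:8]C(F)(F)F`, has no hydrogen on either end of its triple bond: C7 bears a methyl ester group, attached through its carbonyl carbon, and C8 bears a trifluoromethyl group. The pairing as drawn joins the two ends of the chain to the two ends of the triple bond: C3, the carbon end of the nitrone, meets the ester-bearing C7, and O5, the oxygen end, meets the trifluoromethyl-bearing C8. At the saddle point the reacting atoms form a ring of five atoms. The product, `CC[C@@H:3]1[N:6](C)[O:5][C:8](C(F)(F)F)=[C:7]1C(=O)OC`, contains a new five-membered ring of C3, N6, O5, C8 and C7, and both formal charges are gone. C3-N6 drops to a single bond and C7-C8 drops to a double bond. C3 is now a stereocentre, drawn in one configuration, with its hydrogen, its ethyl group, N6 and C7 around it; C8 bears O5 and the trifluoromethyl group, and C7 bears C3 and the ester group. Electronic energies in the gas phase, barriers from the complex of the two partners; both levels on geometries from B3LYP-D3(BJ)/def2-SVP. From the separated molecules this step's barrier at B3LYP-D3(BJ)/def2-SVP reads -2.1 kcal/mol: the minus sign means that the saddle point lies below them; they first bind to a complex 11.1 kcal/mol below them, and from that complex the barriers here are counted. The depth of the complex is no sharp number here: in a double-zeta basis close partners borrow each other's basis functions, and that lowers both the complex and the transition state by a few kcal/mol against the separated molecules. At B3LYP-D3(BJ)/def2-SVP this step's barrier is 9.0 kcal/mol, at ωB97M-V/def2-TZVP 9.8 kcal/mol: a move by +0.8 kcal/mol. Among the 230 steps of its class computed alike the median move is +2.4 kcal/mol; between +0.8 kcal/mol and +3.4 kcal/mol lie eight of ten: this step lies at the lower edge of that span. What to allow for on a next step of this class computed alike: 1.6 kcal/mol around the barrier at B3LYP-D3(BJ)/def2-SVP with the class's median added, as in eight of ten or more of these steps. On this step itself 9.0 kcal/mol with the median added gives 11.4 kcal/mol, 1.6 kcal/mol from the 9.8 kcal/mol at ωB97M-V/def2-TZVP: within that allowance; taken as it is, the barrier at B3LYP-D3(BJ)/def2-SVP misses that at ωB97M-V/def2-TZVP by 0.8 kcal/mol; this step is one of the 230 steps counted.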